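Two bonds change hands in `C[C:6]#[N+:1][CH-:3]/[CH:5]=[C:2](/c1cccc(C#N)c1)[CH3:8]>>C/[CH:6]=[N:1]/[CH:3]=[CH:5]\[C:2](c1cccc(C#N)c1)=[CH2:8]`: H8-C8 breaks and H8-C6 forms. The step drawn here, read from left to right, is a [1,6] shift of hydrogen from a methyl group, cis to the dipole on the far carbon of the vinyl group, to the nitrile carbon of a C-vinyl nitrile ylide, giving a 2-azatriene. The drawing shows which atoms take part. C8 is the carbon of a methyl group on C2, C2 also carries a cyanophenyl ring, and C6 carries the other methyl group. Between C8 and C6 run C2, C5, C3 and N1, and H8 has to cross from one end of this chain to the other. The ring and its cyano group stand outside the chain. Along the chain, C8-C2 rises to a double bond, C2-C5 drops to a single bond, C5-C3 rises to a double bond and N1-C6 drops from a triple to a double bond. The formal charges of the reactant, plus on N1 and minus on C3, are gone from the product.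

How long are the two bonds to H8 at the saddle point, how far has each come, and where between reactant and product does that structure lie? The path begins with H8-C8 measuring 1.10 Å at the reactant end of the path and ends with H8-C6 measuring 1.11 Å at the product end of the path. Between these ends, the optimised saddle point has 1.44 Å for H8-C6 and 1.29 Å for H8-C8 at the transition state. To follow the electrons, a measure of bonding is needed: bond orders are Wiberg bond orders in the IAO basis and charges are IAO charges, at B3LYP-D3(BJ)/def2-SVP. The same structure carries a bond order of 0.38 for H8-C6 at the transition state and a bond order of 0.55 for H8-C8. H8-C6 has covered 41% of the way to its product bond order, and H8-C8 has covered 43% of the way to its product bond order. At the transition state, H8-C8 and H8-C6 are about equally far along. Within the chain, the saddle point has a bond order of 1.23 for C8-C2 at the transition state, a bond order of 1.45 for C2-C5 and a bond order of 1.35 for C5-C3. Next to the nitrogen stands a bond order of 1.38 for N1-C3. What charge does H8 carry on its way across? The calculation assigns a charge of 0.13 e on H8 at the reactant end of the path and a charge of 0.13 e on H8 at the transition state. This is a central transition state, and the path runs in one stage.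

How high is the climb to this structure? For the energies, unless something else is named, barriers are counted from the reactant at its lowest located minimum and given in free energy (harmonic, 1 atm), in the gas phase, at ωB97M-V/def2-TZVP//B3LYP-D3(BJ)/def2-SVP. The calculation gives a barrier of 13.4 kcal/mol at ωB97M-V/def2-TZVP//B3LYP-D3(BJ)/def2-SVP in the gas phase, in free energy (harmonic, 1 atm), above the reactant at its lowest located minimum. A continuum medium can also be placed around the molecule: at B3LYP-D3(BJ)/def2-SVP, in electronic energy, the SMD (solvation model based on density) continuum model of acetonitrile in place of the gas phase raises the barrier, counted from the reactant at its lowest located minimum, by 1.7 kcal/mol. Where does the step end? The path from reactant to product comes out with a -24.8 kcal/mol reaction energy at ωB97M-V/def2-TZVP//B3LYP-D3(BJ)/def2-SVP in the gas phase, in free energy (harmonic, 1 atm), between the reactant and the product, each at its lowest located minimum.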